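In `[CH:6]#[N+:5][CH2-:9].Fc1c(F)c(F)c(C[C:8]#[CH:1])c(F)c1F>>Fc1c(F)c(F)c(C[C:8]2=[CH:1][CH2:9][N:5]=[CH:6]2)c(F)c1F` the bonds to be made are C6-C8 and C9-C1, and none is drawn as breaking. On the left, the three-atom unit has C6 at one end and the methylene carbon C9 at the other, with N5 between them. N5 bears the formal positive charge and C9 the formal negative one. The alkyne carbons are C8, which carries the methylene group with the pentafluorophenyl ring, and C1, which carries hydrogen. C8-C1 and N5-C6 are each drawn triple on the left and double on the right. In the product, C6, N5, C9, C1 and C8 make a five-membered ring.

The step drawn here, read from left to right, is a 1,3-dipolar cycloaddition of a nitrile ylide to an alkyne.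

At which level was the saddle point located? Its structure and the minima on both sides were optimised at B3LYP-D3(BJ)/def2-SVP. Every other level named below is a single point on those structures. Two questions are open. How high is the barrier at each level? And what is the reaction energy at each level?

Here the level is B3LYP-D3(BJ)/def2-SVP in the gas phase, energies are told in electronic energy and a barrier is measured from the separated molecules, save where something else is named. For the climb to the saddle point, the geometry's own level gives a 5.5 kcal/mol barrier at B3LYP-D3(BJ)/def2-SVP in the gas phase, in electronic energy, above the separated molecules.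

What do the single points give for the same climb? The next level yields a 10.5 kcal/mol barrier at B3LYP/def2-SVP//B3LYP-D3(BJ)/def2-SVP in the gas phase, in electronic energy, above the separated molecules. Then comes a 6.7 kcal/mol barrier at M06-2X/6-311+G(d,p)//B3LYP-D3(BJ)/def2-SVP in the gas phase, in electronic energy, above the separated molecules. After that stands a 7.6 kcal/mol barrier at ωB97M-V/def2-TZVP//B3LYP-D3(BJ)/def2-SVP in the gas phase, in electronic energy, above the separated molecules. The remaining single point gives a 9.2 kcal/mol barrier at ωB97X-D/def2-TZVP//B3LYP-D3(BJ)/def2-SVP in the gas phase, in electronic energy, above the separated molecules.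

Now the two ends of the path, with the separate molecules on the left and the ring compound on the right. The geometry's own level gives a reaction energy of -94.4 kcal/mol at B3LYP-D3(BJ)/def2-SVP in the gas phase, in electronic energy, between the separate, relaxed molecules of the two sides. The single points, in the same sequence, start with a reaction energy of -88.4 kcal/mol at B3LYP/def2-SVP//B3LYP-D3(BJ)/def2-SVP in the gas phase, in electronic energy, between the separate, relaxed molecules of the two sides. Next stands a reaction energy of -94.4 kcal/mol at M06-2X/6-311+G(d,p)//B3LYP-D3(BJ)/def2-SVP in the gas phase, in electronic energy, between the separate, relaxed molecules of the two sides. Then comes a reaction energy of -96.6 kcal/mol at ωB97M-V/def2-TZVP//B3LYP-D3(BJ)/def2-SVP in the gas phase, in electronic energy, between the separate, relaxed molecules of the two sides. The remaining one gives a reaction energy of -96.4 kcal/mol at ωB97X-D/def2-TZVP//B3LYP-D3(BJ)/def2-SVP in the gas phase, in electronic energy, between the separate, relaxed molecules of the two sides.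

How large is the step from the geometry's own level to each single point, for the barrier? The levels come in the same sequence again. In electronic energy in the gas phase, the change from B3LYP-D3(BJ)/def2-SVP to B3LYP/def2-SVP//B3LYP-D3(BJ)/def2-SVP raises the barrier, counted from the separated molecules, by 5.0 kcal/mol. Next, in electronic energy in the gas phase, the change from B3LYP-D3(BJ)/def2-SVP to M06-2X/6-311+G(d,p)//B3LYP-D3(BJ)/def2-SVP raises the barrier, counted from the separated molecules, by 1.2 kcal/mol. For the third single point, in electronic energy in the gas phase, the change from B3LYP-D3(BJ)/def2-SVP to ωB97M-V/def2-TZVP//B3LYP-D3(BJ)/def2-SVP raises the barrier, counted from the separated molecules, by 2.1 kcal/mol. And for the remaining one, in electronic energy in the gas phase, the change from B3LYP-D3(BJ)/def2-SVP to ωB97X-D/def2-TZVP//B3LYP-D3(BJ)/def2-SVP raises the barrier, counted from the separated molecules, by 3.7 kcal/mol.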